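On sight of `CC(C)(C)[N:4]=[N+:1]=[N-:2].C[C:3]([N+](=O)[O-])=[CH2:9]>>CC(C)(C)[N:4]1[N:1]=[N:2][C@:3](C)([N+](=O)[O-])[CH2:9]1`, attention goes straight to the nitro group on C3. The step drawn here, read from left to right, is a 1,3-dipolar cycloaddition of an azide to an alkene. Partner A is `CC(C)(C)[N:4]=[N+:1]=[N-:2]`, which bears N1, N2 and N4, and partner B is `[CH2:9]=[C:3](C)[N+](=O)[O-]`, which bears C3 and C9. In the azide, N4 carries the tert-butyl group, N1 stands in the middle and N2 is the terminal nitrogen. In the alkene, C3 and C9 share the double bond, C3 also carries a methyl group, and C9 is a methylene end. Two bonds form, N4-C9 and N2-C3. N4-N1 drops to a single bond, and C9-C3 drops to a single bond as well. The product is a ring of five atoms in which N1 and N2 share a double bond.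

The forecaster reasoned that the nitro group would make the alkene electron-poor. The filled orbital of the azide and the empty orbital of the alkene should then carry the main interaction. That empty orbital should have its largest coefficient at C9, and the forecaster mistakenly took the filled orbital to be largest at N2, though in an azide it is largest at the substituted nitrogen, here N4. The pairing as drawn would thus put N2 on C3, the carbon with the smaller coefficient. From that mistake about the azide, the forecaster judged this to be the electronically less favoured orientation, though it is the one these orbitals favour. The forecaster also expected the tert-butyl group on N4 to press against the methyl and nitro groups on C3, another mistake, since N4 bonds to C9 and that clash belongs to the opposite orientation. On that mistaken reasoning, both points should push the barrier up compared with the best pairing of these two molecules. The bond to the accessible terminal carbon should be closer to formed. N2-C3 should stay well behind because of the methyl and nitro groups and the smaller coefficient at C3. With one bond fairly advanced and the other still long, the forecaster concluded that the transition state would be central.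

Now to the calculation. The path runs in one stage. The new bond at the methylene end is the place to start. The path ends with N4-C9 measuring 1.47 Å at the product end of the path and passes through a structure with N4-C9 measuring 2.04 Å at the transition state. The forecast of 2.05 Å for N4-C9 came out 0.01 Å too long, which counts as a hit. The second new bond, at the carbon bearing the nitro group, ends with N2-C3 measuring 1.49 Å at the product end of the path and passes through N2-C3 measuring 2.22 Å at the transition state. The forecast of 2.40 Å for N2-C3 came out 0.18 Å too long.

How far has the reaction come at this point? The charges are IAO charges and the bond orders are of Wiberg's kind, in the IAO basis, at B3LYP-D3(BJ)/def2-SVP. The two forming bonds carry a bond order of 0.41 for N4-C9 at the transition state and a bond order of 0.30 for N2-C3. The bonds of the azide and the alkene that give up order stand at a bond order of 1.43 for N4-N1, a bond order of 1.46 for C9-C3 and a bond order of 2.13 for N1-N2, whose computed order falls although it is drawn as a double bond on both sides. N4-C9 has covered 43% of the way to its product bond order, and N2-C3 has covered 30% of the way to its product bond order. The two forming bonds have made 36% of their change in bond order on average. The blind forecast that the transition state would be central does not hold: the transition state is early.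

The orbitals of the two partners come next, with the HOMO of partner A at -6.9 eV at B3LYP-D3(BJ)/def2-SVP facing the LUMO of partner B at -2.5 eV at B3LYP-D3(BJ)/def2-SVP. The gap from the HOMO of partner A to the LUMO of partner B at B3LYP-D3(BJ)/def2-SVP, 4.4 eV, is smaller than the gap from the HOMO of partner B to the LUMO of partner A at B3LYP-D3(BJ)/def2-SVP, 7.4 eV. As for charge, partner A has given up 0.09 e of charge at the transition state, and partner B has taken up 0.09 e of charge at the transition state.

What remains is the energy of the step. Energies are given in electronic energy at ωB97M-V/def2-TZVP//B3LYP-D3(BJ)/def2-SVP in the gas phase and a barrier is counted from the separated molecules, unless something else is named. The cost of reaching the transition state divides into the work of bending each partner and the attraction between the bent partners. The 19.9 kcal/mol of electronic energy to distort partner A, the 9.1 kcal/mol of electronic energy to distort partner B and the electronic interaction energy of -19.4 kcal/mol between them add up to the barrier of 9.6 kcal/mol in electronic energy above the separated molecules at B3LYP-D3(BJ)/def2-SVP in the gas phase. Across the whole step the calculation arrives at a reaction energy of -29.6 kcal/mol at ωB97M-V/def2-TZVP//B3LYP-D3(BJ)/def2-SVP in the gas phase, in electronic energy, between the separate, relaxed molecules of the two sides. For the climb itself, the computed value is a 15.0 kcal/mol barrier at ωB97M-V/def2-TZVP//B3LYP-D3(BJ)/def2-SVP in the gas phase, in electronic energy, above the separated molecules. The blind forecast of 24.0 kcal/mol for the barrier in electronic energy above the separated molecules at ωB97M-V/def2-TZVP//B3LYP-D3(BJ)/def2-SVP in the gas phase came out 9.0 kcal/mol too high.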